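On seeing `n1oc2c(-c3cc4c(c(C(C)C)n[n:6]c4)cc3)c(ccc2c1NC)C.C([CH2:7][Cl:9])(NC)=O>>O=C(NC)[CH2:7][n+:6]1nc(C(C)C)c2c(cc(cc2)-c2c(ccc3c(noc32)NC)C)c1.[Cl-:9]`, the forecaster pictured a rear attack; the lone pair of the ring nitrogen N6 should reach the methylene carbon C7 and the chlorine should leave as chloride. The drawing shows a substitution of halide by a pyridine-type ring nitrogen. Two bonds change: N6-C7 forms and C7-Cl9 breaks. In the substrate N6 stands in a six-membered ring beside a second ring nitrogen and a ring carbon bearing hydrogen. In the chloroacetamide C7 lies between the amide carbonyl carbon and Cl9. In the product N6 bears a positive formal charge and is bonded to C7.

The forecaster reasoned that two neutral molecules would give a ring cation and chloride. It thought that this separation of charge should cost energy. The forecaster expected a late transition state with the chloride departing and the new bond largely formed. The amide carbonyl should activate C7 through its electron-withdrawing effect and through overlap of its empty orbital with the two changing bonds. The amide hydrogen on nitrogen might lean toward the departing chloride and ease its growing negative charge. The forecaster argued that the second ring nitrogen should raise the reactivity of N6 somewhat. The large fused aromatic system should also spread the developing positive charge. The forecaster concluded that these features should offset part of the cost of separating charge. It expected the carbon-chlorine bond to be stretched beyond its normal length at the transition state. The forecaster judged that N6-C7 should reflect the late character of the step and should be slightly softened by the activating carbonyl.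

The source of coordinates and energies is OrbMol v2, a neural network potential. Numbers mean gas-phase electronic energy, measured from the two partners' complex, except where stated. The step comes with a barrier that comes to 28.1 kcal/mol. The blind guess of 21.0 kcal/mol for the barrier lay 7.1 kcal/mol too low. Bond orders (Wiberg) and charges are those of GFN2-xTB. Around C7 the computed structure has an angle N6-C7-Cl9 of 172° in the transition state. The two changing bonds carry an N6-C7 bond order of 0.40 at the saddle and a C7-Cl9 bond order of 0.45. The carbon-chlorine bond appears with C7-Cl9 at 1.79 Å at the reactant end of the path and C7-Cl9 at 2.35 Å in the transition state. The forecast of 2.30 Å for C7-Cl9 proved 0.05 Å too short. The new bond appears with N6-C7 of length 1.47 Å at the product end of the path and N6-C7 at 1.94 Å at the saddle point. The forecast of 2.00 Å for N6-C7 ended up 0.06 Å too long. The path began from a single starting conformer. The potential was built to copy ωB97M-V in def2-TZVPD.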